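Look at the bonds to be made and broken in `C[C:9](=[O:5])[N:3](c1ccc(C(F)(F)F)cc1)[SiH3:4]>>C/[C:9]([O:5][SiH3:4])=[N:3]\c1ccc(C(F)(F)F)cc1`: Si4-O5 forms and Si4-N3 breaks. The step drawn here, read from left to right, is a 1,3-shift of a silyl group from nitrogen to oxygen.

What is the starting molecule, `C[C:9](=[O:5])[N:3]([SiH3:4])c1ccc(C(F)(F)F)cc1`? It is an amide whose nitrogen carries a silyl group. Take the atoms one at a time. C9 is the carbonyl carbon: it bears a methyl group, a double bond to O5 and a single bond to N3. O5 has C9 as its one neighbour. N3 has three neighbours: C9, Si4 and a carbon of a benzene ring. Si4 bears three hydrogens, and N3 is its fourth neighbour. And the benzene ring? It has six carbons, and a trifluoromethyl group stands para to N3.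

Which bonds take part, then? You can count four between the labelled atoms. One forms, Si4-O5. One breaks, Si4-N3. Two change their order along the chain of N3, C9 and O5: N3-C9 rises to a double bond and C9-O5 drops to a single bond. The methyl group on C9, the three hydrogens on Si4 and the benzene ring on N3 keep the bonds they have as drawn.

What do you have on the right, in `C/[C:9](=[N:3]\c1ccc(C(F)(F)F)cc1)[O:5][SiH3:4]`? The new bonds are Si4-O5 and the double bond N3-C9. O5 now links C9 to Si4, and N3 now has two neighbours, C9 and a ring carbon.

Both barriers count from the reactant at its lowest located minimum, at B3LYP-D3(BJ)/def2-SVP in the gas phase, with geometries and harmonic frequencies of that level; in this class one molecule passes through the saddle point. Zero-point energy is what a molecule's vibrations keep at absolute zero; a barrier takes in its change from starting point to saddle point. This reaction's barrier: 11.8 kcal/mol in electronic energy, 11.8 kcal/mol with zero-point energy; the correction is 0.0 kcal/mol. Over 104 counted reactions of the class: a median of -0.5 kcal/mol, -0.8 kcal/mol to -0.3 kcal/mol for four in five. Taking 0.5 kcal/mol off the electronic barrier of each of these reactions gave the one with zero-point energy to within 0.3 kcal/mol in at least four cases in five: the margin to keep. What the median correction gives here, 11.3 kcal/mol, misses the computed 11.8 kcal/mol by 0.5 kcal/mol: outside the margin.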